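What sits on the reacting atoms? The reaction as drawn is `COC(=O)[CH:9]=[N+:6]=[N-:7].c1cc(C[C:8]#[CH:5])co1>>COC(=O)[C@@H:9]1[N:6]=[N:7][CH:5]=[C:8]1Cc1ccoc1`. C9 carries the ester group and one hydrogen, and it is joined to N6, which is joined to the end nitrogen N7. On the alkyne, C5 is the end carbon and bears a hydrogen, while C8 bears a methylene group leading to the furan ring. Two new bonds are needed: C9-C8 forms and N7-C5 forms. C9-N6 drops to a single bond, C8-C5 drops to a double bond, and the product holds a ring of five atoms.

As drawn, from left to right, this step is a 1,3-dipolar cycloaddition of a diazo compound to an alkyne.

What should these structures alone lead one to think? The forecaster reasoned that the ester group would lower the frontier orbitals of the dipole. It judged the furylmethyl group mildly donating and expected a limited electronic match. The forecaster expected the diazo carbon on the substituted alkyne carbon to add to the barrier. The forecaster argued that swapping one alkyne bond and the dipole for two new single bonds and two ring double bonds would be strongly exothermic. It expected eclipsing at C9 to give some of that back, a mistaken premise, since the ester group and hydrogen on C9 lie above and below the ring plane and do not eclipse the group on C8.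

How high is the barrier, then, and what exactly is being quoted? For what comes now, unless the sentence names something else, read every energy as electronic energy at ωB97M-V/def2-TZVP on geometries from B3LYP-D3(BJ)/def2-SVP in the gas phase and every barrier as measured from the separated molecules. On that footing the calculation gives a barrier that comes to 18.5 kcal/mol in electronic energy above the separated molecules at ωB97M-V/def2-TZVP//B3LYP-D3(BJ)/def2-SVP in the gas phase. The blind forecast of 20.0 kcal/mol for the barrier in electronic energy above the separated molecules at ωB97M-V/def2-TZVP//B3LYP-D3(BJ)/def2-SVP in the gas phase was 1.5 kcal/mol too high, which counts as a hit.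

Is bare electronic energy enough? Zero-point motion has to be counted next, and with it the step has a barrier that comes to 19.6 kcal/mol in electronic energy with zero-point energy above the separated molecules at ωB97M-V/def2-TZVP//B3LYP-D3(BJ)/def2-SVP in the gas phase. Thermal terms bring a barrier that comes to 19.1 kcal/mol in enthalpy above the separated molecules at ωB97M-V/def2-TZVP//B3LYP-D3(BJ)/def2-SVP in the gas phase. The next kind of energy carries a barrier that comes to 32.9 kcal/mol in free energy (harmonic, 1 atm) above the separated molecules at ωB97M-V/def2-TZVP//B3LYP-D3(BJ)/def2-SVP in the gas phase. The treatment of low modes brings a barrier that comes to 33.8 kcal/mol in free energy (low modes after Grimme, 1 atm) above the separated molecules at ωB97M-V/def2-TZVP//B3LYP-D3(BJ)/def2-SVP in the gas phase.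

What reference is hidden in those last two? A standard state names the reference amount at which a free energy is quoted: a fixed concentration for a dissolved species, a fixed pressure for a gas. A change of standard state gives a barrier that comes to 31.0 kcal/mol in free energy (harmonic, 1 M) above the separated molecules at ωB97M-V/def2-TZVP//B3LYP-D3(BJ)/def2-SVP in the gas phase. With the low modes treated as before, the step has a barrier that comes to 31.9 kcal/mol in free energy (low modes after Grimme, 1 M) above the separated molecules at ωB97M-V/def2-TZVP//B3LYP-D3(BJ)/def2-SVP in the gas phase.

One question remains: from where is the climb counted? The two partners also form a complex, a minimum of its own at the reactant end of the path. From there the calculation has a barrier that comes to 25.7 kcal/mol in electronic energy above the complex of the two partners at ωB97M-V/def2-TZVP//B3LYP-D3(BJ)/def2-SVP in the gas phase. The same zero carries a barrier that comes to 27.6 kcal/mol in free energy (low modes after Grimme, 1 M) above the complex of the two partners at ωB97M-V/def2-TZVP//B3LYP-D3(BJ)/def2-SVP in the gas phase.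

Where does the step lead? The step has a -49.8 kcal/mol reaction energy in electronic energy between the separate, relaxed molecules of the two sides at ωB97M-V/def2-TZVP//B3LYP-D3(BJ)/def2-SVP in the gas phase. The blind forecast of -35.0 kcal/mol for the reaction energy in electronic energy between the separate, relaxed molecules of the two sides at ωB97M-V/def2-TZVP//B3LYP-D3(BJ)/def2-SVP in the gas phase was 14.8 kcal/mol too high. The path has a -41.4 kcal/mol reaction energy in electronic energy between the minima at the two ends of the path at ωB97M-V/def2-TZVP//B3LYP-D3(BJ)/def2-SVP in the gas phase. A second level has a -38.2 kcal/mol reaction energy in electronic energy between the minima at the two ends of the path at B3LYP-D3(BJ)/def2-SVP in the gas phase.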